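One group is swapped on the alkyne, and nothing else changes. Start from `C[Si](C)(C)C[C:1]#[C:9]C(F)(F)F` and replace the (trimethylsilyl)methyl group on C1 with an acetyl(methyl)amino group, and you have `CC(=O)N(C)[C:1]#[C:9]C(F)(F)F`. The partner in both reactions is the ketene `O=[C:4]=[C:2](Cl)Cl`, and the reaction as drawn for the silicon compound is `O=[C:4]=[C:2](Cl)Cl.C[Si](C)(C)C[C:1]#[C:9]C(F)(F)F>>C[Si](C)(C)C[C:1]1=[C:9](C(F)(F)F)[C:2](Cl)(Cl)[C:4]1=O`. The drawn product holds a four-membered ring.

Now read the labels. C4 is the carbonyl carbon of the ketene, C2 carries both chlorines, and C9 carries the trifluoromethyl group. Two bonds form, C4-C1 and C2-C9. In the (trimethylsilyl)methyl member a methylene carbon is bonded to C1, and that carbon carries the silicon. In the acetyl(methyl)amino member a nitrogen is bonded to C1, and it carries the methyl and the acetyl. The changed group therefore stands directly on an atom that gains a bond, and C9 is its neighbour.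

Anyone planning this ring closure has plain questions. What does a swap right on a reacting atom do to the barrier? How long is each new bond at the top of the climb? How far has each one come?

The setting, unless another is named: electronic energy, ωB97M-V/def2-TZVP//B3LYP-D3(BJ)/def2-SVP, the gas phase, with a barrier measured from the complex of the two partners. In the calculation, going from the (trimethylsilyl)methyl member to the acetyl(methyl)amino member raises the barrier in electronic energy above the complex of the two partners at ωB97M-V/def2-TZVP//B3LYP-D3(BJ)/def2-SVP in the gas phase by 1.7 kcal/mol, from 24.9 kcal/mol to 26.6 kcal/mol.

Now the transition states, one bond at a time. Start with C4-C1, the new bond on the carbon that carries the changed group. In the optimised structures, C4-C1 at the transition state of the acetyl(methyl)amino member, 1.84 Å, is longer than that bond at the transition state of the (trimethylsilyl)methyl member, 1.74 Å. Then comes C2-C9, the new bond at the neighbouring alkyne carbon. The two saddle points show that C2-C9 at the transition state of the acetyl(methyl)amino member, 2.77 Å, is longer than that bond at the transition state of the (trimethylsilyl)methyl member, 2.70 Å.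

Lengths tell one part of it, and bond orders tell another. The bond orders are of Wiberg's kind, in the IAO basis, at B3LYP-D3(BJ)/def2-SVP. Within each member, which of the two new bonds has come further? Computed, at the transition state of the (trimethylsilyl)methyl member, C4-C1 is further along than C2-C9, and C4-C1 is further along than C2-C9 at the transition state of the acetyl(methyl)amino member. Across the pair, the mean share of their change in bond order that the two forming bonds have made at the transition state of the acetyl(methyl)amino member, 27%, is smaller than that at the transition state of the (trimethylsilyl)methyl member, 34%. How evenly do the two bonds change? Here the synchronicity at the transition state of the (trimethylsilyl)methyl member, 0.40, and that at the transition state of the acetyl(methyl)amino member, 0.40, are about the same. Where on the path do these saddle points stand? For this pair, the transition state is early in both members.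

Each path ends at the closed ring, and the reaction energy in electronic energy between the minima at the two ends of the path at ωB97M-V/def2-TZVP//B3LYP-D3(BJ)/def2-SVP in the gas phase for the acetyl(methyl)amino member, -52.0 kcal/mol, is higher than that for the (trimethylsilyl)methyl member, -53.7 kcal/mol.

Does the C2-C9 distance at the transition state go along with the barrier here?

In this pair the lower barrier in electronic energy above the complex of the two partners at ωB97M-V/def2-TZVP//B3LYP-D3(BJ)/def2-SVP in the gas phase goes with the shorter C2-C9 distance at the transition state.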